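Student: Take `N#C[C@@H:3]1[C:5](=O)[CH:2]=[C:7]1c1ccccc1F>>N#C/[CH:3]=[C:7](/c1ccccc1F)[CH:2]=[C:5]=O`: which bonds have to be made and broken here, and what can be said of its reaction energy?

Tutor: One bond breaks: C5-C3, between the carbonyl carbon and the carbon bearing the cyano group. The other changes fall on atom pairs already joined: C7-C3 rises to a double bond, C5-C2 rises to a double bond, and C2-C7 drops to a single bond. The step drawn here, read from left to right, is an electrocyclic ring opening of a cyclobutenone to a vinylketene.

On the left stands the cyclobutenone, a four-membered carbon ring holding a ketone and one double bond. Its carbonyl carbon is C5, and its ring double bond joins C2 and C7. C3 carries the cyano group and is a stereocentre as drawn, while C7 carries the ortho-fluorophenyl group. On the right stands the vinylketene, an open chain with the four former ring carbons in the order C3, C7, C2, C5. C5 is the central carbon of the ketene unit, with double bonds to oxygen and to C2. C3 is an alkene carbon and has lost its stereocentre. As drawn, the cyano group on C3 and the ortho-fluorophenyl group on C7 stand on opposite sides of the C3-C7 double bond.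

The class is one in which one molecule becomes another; geometries, harmonic frequencies and energies are all computed at B3LYP-D3(BJ)/def2-SVP in the gas phase; both reaction energies are taken between the minima at the two ends of the path, the reactant side's energy being taken off the product side's. This step's reaction energy is -3.5 kcal/mol in electronic energy and -4.5 kcal/mol with zero-point energy: a correction of -1.0 kcal/mol. Every vibration keeps some energy even at absolute zero, its zero-point energy; no molecule is gained or lost here, so the correction reflects stiffer or softer vibrations, not more or fewer of them. Leaving the class aside and counting all 550 computed steps in which one molecule becomes another, none larger than 23 non-hydrogen atoms, the corrections have their median at +0.3 kcal/mol; -1.0 kcal/mol to +2.1 kcal/mol holds four in five; where no class is known, nothing is added to the electronic reaction energy; keep a margin of 1.8 kcal/mol. The 127 steps counted for this class have their median correction at -0.9 kcal/mol, and four in five of the corrections lie between -1.3 kcal/mol and -0.5 kcal/mol; this step lies inside that range. The reaction energy with zero-point energy of a further step of this class is estimated by its electronic reaction energy less 0.9 kcal/mol, the margin being 0.4 kcal/mol (how far that range reaches from its median); it is the correction's spread that the margin measures: how accurate the reaction energy is at this level is another matter. Worked on this step, the rule by the count of molecules keeps -3.5 kcal/mol; computed: -4.5 kcal/mol; 1.0 kcal/mol apart, inside the count's margin of 1.8 kcal/mol. By the class's median, -3.5 kcal/mol less 0.9 kcal/mol, the estimate for this step is -4.4 kcal/mol: a gap of 0.1 kcal/mol to the computed -4.5 kcal/mol, inside the class's margin of 0.4 kcal/mol; here the class's rule comes nearer.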